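`C[C:7](C)=[S+:8][O-:5].C[C:3]#[C:9]c1cccc([N+](=O)[O-])c1`

Two methyl groups sit on C7 of `C[C:7](C)=[S+:8][O-:5]`, the carbon doubly bonded to S8, and O5 stands on S8 with a formal negative charge beside the formal positive charge of S8. In `C[C:3]#[C:9]c1cccc([N+](=O)[O-])c1` the triple bond joins C3, which carries a methyl group, to C9, which carries a phenyl ring with a nitro group meta to the alkyne. The product drawn from these two molecules is `C[C:7]1(C)[S:8][O:5][C:3](C)=[C:9]1c1cccc([N+](=O)[O-])c1`.

The step drawn here, read from left to right, is a 1,3-dipolar cycloaddition of a sulfine (a thiocarbonyl oxide) to an alkyne.

On the product side the two molecules have become one neutral molecule, with a ring of five atoms: C7, S8, O5, C3 and C9, in that order. Two bonds are new there. C7-C9 joins the carbon that bore the double bond to sulfur to the alkyne carbon with the phenyl ring, and O5-C3 joins the oxygen to the alkyne carbon with the methyl group. No bond of the reactants is gone on the product side. C7-S8 drops to a single bond, and C9-C3, triple on the left of the arrow, is a double bond on the right, inside the ring. In the product C7 is bonded to its two methyl groups, to S8 and to C9, and carries no hydrogen. On the ring double bond, C3 holds O5 and its methyl group, and C9 holds C7 and the nitro-substituted phenyl ring.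

A reaction energy is the difference between the separate, relaxed molecules of the two sides; only the level of the energy changes: the geometries are those of B3LYP-D3(BJ)/def2-SVP; the energies are electronic, in the gas phase.

At B3LYP-D3(BJ)/def2-SVP this step's reaction energy is -56.2 kcal/mol; at B3LYP-D3(BJ)/def2-TZVP it is -38.3 kcal/mol: the reaction energy shifts by +17.9 kcal/mol.

In this class, with 679 steps counted, the median shift is +19.0 kcal/mol, with eight of ten between +17.7 kcal/mol and +20.7 kcal/mol; this step is among those counted and lies inside that span.

Given a further step of the class, the estimate of the reaction energy at B3LYP-D3(BJ)/def2-TZVP is the value at B3LYP-D3(BJ)/def2-SVP plus 19.0 kcal/mol, allowing 1.7 kcal/mol, as far as that span reaches from the median; the margin is on the shift between the two levels alone, not on how accurate either level is.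

For this step the rule yields -56.2 kcal/mol plus 19.0 kcal/mol, that is -37.2 kcal/mol; the value computed at B3LYP-D3(BJ)/def2-TZVP is -38.3 kcal/mol; 1.1 kcal/mol apart, inside the margin.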